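`C[C:4]12CCC[N:2]1[O:6]2`

Let us start with the bonds. C4-N2 breaks, and that is the one bond the drawing takes away. Here is the reactant, `C[C:4]12CCC[N:2]1[O:6]2`. C4 carries the methyl group and is bonded to both N2 and O6, and N2 and O6 are bonded to each other, so these three atoms make a three-membered ring. The same C4 and N2 are also joined through a chain of three methylene groups, which gives a five-membered ring that shares the C4-N2 edge with the small one.

Now we cut that shared edge. What remains is a single six-membered ring, `C[C-:4]1CCC[N:2]=[O+:6]1`, in which O6 sits between C4 and N2. As drawn, C4 bears a formal negative charge, O6 a formal positive one, and the link between N2 and O6 is written as a double bond. The whole step is `C[C:4]12CCC[N:2]1[O:6]2>>C[C-:4]1CCC[N:2]=[O+:6]1`.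

So we have one saddle point, with a minimum on either side of it, and each of these structures was optimised once. Everything else we put on the board is a single point on those structures. What do we want to know? How high is the barrier at the level that found the geometries? What do the other levels make of the same set of structures? And how large is the reaction energy in each case?

Here is our convention: the level is B3LYP-D3(BJ)/def2-SVP in the gas phase and the energies are given in electronic energy, unless something else is named; a barrier is counted from the minimum at the reactant end of the path.

We take the barriers first, with the two small-basis levels leading and then the two triple-zeta ones. In the calculation, keeping the structures of the saddle point and of the minima on both sides as B3LYP-D3(BJ)/def2-SVP gave them, the barrier in electronic energy above the minimum at the reactant end of the path in the gas phase is 50.8 kcal/mol at B3LYP-D3(BJ)/def2-SVP, 50.9 kcal/mol at B3LYP/def2-SVP, 57.3 kcal/mol at M06-2X/def2-TZVP and 54.3 kcal/mol at ωB97M-V/def2-TZVP.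

Next the reaction energies, in the same order of levels. The geometry's own level has a reaction energy in electronic energy between the minima at the two ends of the path at B3LYP-D3(BJ)/def2-SVP in the gas phase that comes to 30.6 kcal/mol. With the dispersion term left out we find a reaction energy in electronic energy between the minima at the two ends of the path at B3LYP/def2-SVP//B3LYP-D3(BJ)/def2-SVP in the gas phase that comes to 30.7 kcal/mol. The third level on our list yields a reaction energy in electronic energy between the minima at the two ends of the path at M06-2X/def2-TZVP//B3LYP-D3(BJ)/def2-SVP in the gas phase that comes to 40.3 kcal/mol. The fourth comes out with a reaction energy in electronic energy between the minima at the two ends of the path at ωB97M-V/def2-TZVP//B3LYP-D3(BJ)/def2-SVP in the gas phase that comes to 41.1 kcal/mol.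

Now the shifts of the barrier against the geometry's own level. For the dispersion correction, at B3LYP-D3(BJ)/def2-SVP, in electronic energy, the D3(BJ) dispersion term moves the barrier, counted from the minimum at the reactant end of the path, by 0.1 kcal/mol, which counts as about the same. Then, in electronic energy in the gas phase, the change from B3LYP-D3(BJ)/def2-SVP to M06-2X/def2-TZVP//B3LYP-D3(BJ)/def2-SVP raises the barrier, counted from the minimum at the reactant end of the path, by 6.5 kcal/mol. And to close the list, in electronic energy in the gas phase, the change from B3LYP-D3(BJ)/def2-SVP to ωB97M-V/def2-TZVP//B3LYP-D3(BJ)/def2-SVP raises the barrier, counted from the minimum at the reactant end of the path, by 3.5 kcal/mol.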